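The bonds to be made and broken can be read from `COC(=O)C[N:6]=[N+:3]=[N-:4].CO[C:8](C)=[CH2:2]>>COC(=O)C[N:6]1[N:3]=[N:4][CH2:2][C@@:8]1(C)OC`: N6-C8 forms and N4-C2 forms. C8-C2 drops to a single bond, and N6-N3 drops to a single bond. In the azide, N6 carries the methylene that leads to the ester group, N3 bears the formal positive charge and N4 the formal negative charge. In the product all three nitrogens are neutral. C8 carries a methyl and a methoxy group, and C2 is the methylene end of the double bond. N6, N3, N4, C2 and C8 make up the five-membered ring of the product.

As drawn, from left to right, this step is a 1,3-dipolar cycloaddition of an azide to an alkene.

At the saddle point of this step the reacting atoms form a ring of five atoms. This structure and the minima on both sides were optimised at B3LYP-D3(BJ)/def2-SVP in the gas phase, and every other level is a single point on those geometries. What does a change of level do to the barrier of this one saddle point? Which way does each level shift it, and by how much? What value stands at each level? What follows is electronic energy at B3LYP-D3(BJ)/def2-SVP in the gas phase, with each barrier counted from the separated molecules, wherever nothing else is named.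

Two of the single points carry the same stem in their names as the geometry's level, and they come next. From B3LYP-D3(BJ)/def2-SVP to B3LYP/6-31G(d)//B3LYP-D3(BJ)/def2-SVP the barrier, counted from the separated molecules, rises by 6.3 kcal/mol; both barriers are in electronic energy in the gas phase. The second of them keeps the functional of the geometry's level and has another basis set. From B3LYP-D3(BJ)/def2-SVP to B3LYP-D3(BJ)/def2-TZVP//B3LYP-D3(BJ)/def2-SVP the barrier, counted from the separated molecules, rises by 4.9 kcal/mol; both barriers are in electronic energy in the gas phase. The third single point has another functional and another basis set. From B3LYP-D3(BJ)/def2-SVP to ωB97M-V/def2-TZVP//B3LYP-D3(BJ)/def2-SVP the barrier, counted from the separated molecules, rises by 7.5 kcal/mol; both barriers are in electronic energy in the gas phase.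

With the shifts set down, the barriers themselves follow in the same order. The reference for all three shifts is a barrier of 11.9 kcal/mol at B3LYP-D3(BJ)/def2-SVP in the gas phase, in electronic energy, above the separated molecules. Next stands a barrier of 18.2 kcal/mol at B3LYP/6-31G(d)//B3LYP-D3(BJ)/def2-SVP in the gas phase, in electronic energy, above the separated molecules. The third value in the series is a barrier of 16.8 kcal/mol at B3LYP-D3(BJ)/def2-TZVP//B3LYP-D3(BJ)/def2-SVP in the gas phase, in electronic energy, above the separated molecules. The series closes with a barrier of 19.4 kcal/mol at ωB97M-V/def2-TZVP//B3LYP-D3(BJ)/def2-SVP in the gas phase, in electronic energy, above the separated molecules.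

The other end of the path is a separate question: the five-membered ring of the product, set against the two starting molecules. How does that difference stand at each level? In the same order, it opens with a reaction energy of -29.2 kcal/mol at B3LYP-D3(BJ)/def2-SVP in the gas phase, in electronic energy, between the separate, relaxed molecules of the two sides. Next comes a reaction energy of -22.7 kcal/mol at B3LYP/6-31G(d)//B3LYP-D3(BJ)/def2-SVP in the gas phase, in electronic energy, between the separate, relaxed molecules of the two sides. The third value is a reaction energy of -21.8 kcal/mol at B3LYP-D3(BJ)/def2-TZVP//B3LYP-D3(BJ)/def2-SVP in the gas phase, in electronic energy, between the separate, relaxed molecules of the two sides. The series closes with a reaction energy of -32.2 kcal/mol at ωB97M-V/def2-TZVP//B3LYP-D3(BJ)/def2-SVP in the gas phase, in electronic energy, between the separate, relaxed molecules of the two sides.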